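`CC(C)[C:3]#[N+:7][O-:6].CC(C)[C:9]#[CH:2]`

Name the bonds to be made and broken, with C3-C2 and O6-C9 on your list, as you read this reaction: `CC(C)[C:3]#[N+:7][O-:6].CC(C)[C:9]#[CH:2]>>CC(C)[c:3]1[n:7][o:6][c:9](C(C)C)[cH:2]1`. As drawn, from left to right, this step is a 1,3-dipolar cycloaddition of a nitrile oxide to an alkyne. What stands on the left? `CC(C)[C:3]#[N+:7][O-:6]` is the nitrile oxide: C3 carries an isopropyl group and is triple-bonded to N7, which bears the formal positive charge, and N7 is singly bonded to O6, which bears the formal negative charge. Its partner `[CH:2]#[C:9]C(C)C` is an alkyne with a triple bond between C9 and C2; C9 carries the second isopropyl group and C2 carries one hydrogen. Which ends meet? C3-C2 forms between the nitrile oxide carbon and the hydrogen-bearing alkyne carbon, and O6-C9 forms between the oxygen and the isopropyl-bearing alkyne carbon. What is broken? No two bonded atoms come apart: C3-N7 and C2-C9 are triple bonds on the left and ring bonds on the right. The product `CC(C)[c:3]1[cH:2][c:9](C(C)C)[o:6][n:7]1` is an isoxazole, a neutral five-membered ring running C3, N7, O6, C9, C2, with isopropyl groups on C3 and C9 and the hydrogen on C2. Electronic energies in the gas phase are used throughout; each reaction energy is taken between the separate, relaxed molecules of the two sides; both levels are run on one set of geometries, from B3LYP-D3(BJ)/def2-SVP. This step's reaction energy reads -76.6 kcal/mol at B3LYP/def2-SVP and -82.9 kcal/mol at B3LYP-D3(BJ)/def2-SVP: a shift of -6.3 kcal/mol. Over 373 counted steps of this class, the median shift is -6.9 kcal/mol and eight of ten fall between -8.4 kcal/mol and -5.3 kcal/mol; this step is among those counted and lies inside that span. For a further step of this class, take 6.9 kcal/mol off its reaction energy at B3LYP/def2-SVP to estimate the one at B3LYP-D3(BJ)/def2-SVP, allowing 1.6 kcal/mol (how far that span reaches from its median); such a margin covers the move from one level to the other and says nothing of the error left at the second. Worked on this step, -76.6 kcal/mol less 6.9 kcal/mol makes -83.5 kcal/mol; at B3LYP-D3(BJ)/def2-SVP the calculation gives -82.9 kcal/mol, a gap of 0.6 kcal/mol, inside the margin; taken over unchanged, the value at B3LYP/def2-SVP would lie 6.3 kcal/mol from the one at B3LYP-D3(BJ)/def2-SVP.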